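One pair of starting structures, `[CH2:1]=[N+:7]([O-:4])c1ccccc1` and `C[C:2]#[C:5]Br`, can close a ring in two ways. In `[CH2:1]=[N+:7]([O-:4])c1ccccc1` a methylene end, C1, is double-bonded to N7. N7 also bears a phenyl ring and the oxygen O4, with a formal positive charge on N7 and a formal negative charge on O4. In `C[C:2]#[C:5]Br` a triple bond joins C2 and C5, with a methyl group on C2 and a bromine on C5. The two ends of that triple bond carry different groups, and the fork lies there. Either way two new bonds form and a ring of five atoms closes. On both paths the C1-N7 bond drops to a single bond, and the triple bond between C2 and C5 drops to a double bond. N7 stays bonded to O4, to C1 and to its phenyl ring.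

What differs is which end goes where. On the bromo-bearing carbon at carbon path, C1-C5 and O4-C2 are the new bonds, and the product is `C[C:2]1=[C:5](Br)[CH2:1][N:7](c2ccccc2)[O:4]1`. Its ring runs C1, N7, O4, C2, C5. On the bromo-bearing carbon at oxygen path, C1-C2 and O4-C5 are the new bonds, and the product is `C[C:2]1=[C:5](Br)[O:4][N:7](c2ccccc2)[CH2:1]1`. Its ring runs C1, N7, O4, C5, C2. With labels, the two reactions read `c1ccc([N+:7](=[CH2:1])[O-:4])cc1.C[C:2]#[C:5]Br>>C[C:2]1=[C:5](Br)[CH2:1][N:7](c2ccccc2)[O:4]1` and `c1ccc([N+:7](=[CH2:1])[O-:4])cc1.C[C:2]#[C:5]Br>>C[C:2]1=[C:5](Br)[O:4][N:7](c2ccccc2)[CH2:1]1`.

Three questions stand open. How far have the new bonds come at each transition state? How high is each barrier? And what sets the two transition states apart?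

Progress along a new bond is read from its bond order: the bond orders are of Wiberg's kind, in the IAO basis, at B3LYP-D3(BJ)/def2-SVP. Start with the bromo-bearing carbon at carbon path, where the reacting atoms form a ring of five atoms. The optimised structure has lengths of 2.22 Å for C1-C5 and 2.28 Å for O4-C2 at the transition state of the bromo-bearing carbon at carbon path. C1-C5 stands at 30% of its change in bond order, and O4-C2 stands at 22% of its change in bond order.

The bromo-bearing carbon at oxygen path also has a ring of five reacting atoms. Here the calculation finds lengths of 2.28 Å for C1-C2 and 2.18 Å for O4-C5 at the transition state of the bromo-bearing carbon at oxygen path. C1-C2 stands at 29% of its change in bond order, and O4-C5 stands at 25% of its change in bond order.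

With both structures in hand, the barriers come next. For these energies, the level is ωB97M-V/def2-TZVP//B3LYP-D3(BJ)/def2-SVP in the gas phase and the energies are given in electronic energy, unless something else is named; a barrier is counted from the separated molecules. Set side by side, going from the bromo-bearing carbon at carbon path to the bromo-bearing carbon at oxygen path raises the barrier in electronic energy above the separated molecules at ωB97M-V/def2-TZVP//B3LYP-D3(BJ)/def2-SVP in the gas phase by 2.1 kcal/mol, from 9.5 kcal/mol to 11.6 kcal/mol. The bromo-bearing carbon at carbon path is favoured over the bromo-bearing carbon at oxygen path, of the paths computed.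

Where do the two transition states stand on their paths? The transition state is early in both paths. And what is the balance between the two new bonds on the bromo-bearing carbon at oxygen path? At the transition state of the bromo-bearing carbon at oxygen path, C1-C2 and O4-C5 are about equally far along.

A second pair of barrier values belongs beside these: the barrier in electronic energy above the separated molecules at B3LYP-D3(BJ)/def2-SVP in the gas phase on the bromo-bearing carbon at oxygen path, 7.0 kcal/mol, is higher than that on the bromo-bearing carbon at carbon path, 4.5 kcal/mol. What of the two products themselves? The reaction energy in electronic energy between the separate, relaxed molecules of the two sides at ωB97M-V/def2-TZVP//B3LYP-D3(BJ)/def2-SVP in the gas phase on the bromo-bearing carbon at oxygen path, -56.2 kcal/mol, is higher than that on the bromo-bearing carbon at carbon path, -58.9 kcal/mol.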